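`[Au+:4]<-1(<-[C:1](#[C:3]1c1cccc(Nc2c(cc(C(c3c(cccc3)C)=O)cc2)C)c1[NH2:5])C)<-[P:2](C(C)C)(C(C)C)C(C)C`

The organic partner is an aryl alkyne, with a methyl group on C1 and an aniline ring on C3, and it is bound side-on through C1 and C3 to the gold atom Au4: `[Au+:4]<-1(<-[C:1](#[C:3]1c1cccc(Nc2c(cc(C(c3c(cccc3)C)=O)cc2)C)c1[NH2:5])C)<-[P:2](C(C)C)(C(C)C)C(C)C>>[Au:4](<-[P:2](C(C)C)(C(C)C)C(C)C)[C:3]1c2cccc(Nc3ccc(cc3C)C(=O)c3ccccc3C)c2[NH2+:5][C:1]=1C`. At the start Au4 bears triisopropylphosphine. Behind the coordinates and energies stands OrbMol v2 (a neural network potential). The complex is a singly charged cation, computed without a counterion. The step is the attack of an ortho heteroatom on an aryl alkyne bound to gold. The ring carbon beside the one bearing C3 carries the amino group N5, and the carbon after that carries a secondary amine leading to a second ring, which has a methyl group and a ketone joined to a third, methyl-bearing ring. Joining N5 to C1 makes a five-membered ring that shares an edge with the aniline ring. As drawn, C1-N5 forms, and Au4-C1 breaks.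

The forecaster was given the structures, the type of step, the method and a remark on the start, but no number. The forecaster took the phosphine's donation to soften the pull of gold, leaving the alkyne activated yet short of extremely electrophilic. It judged that the methyl on C1 helped that carbon carry positive charge while the ring at C3 drew gold toward C3 (probably a mistake, as such an electron-rich ring tends to push gold toward C1), and on that premise both effects suited attack at C1 by N5. It rated N5 a modest nucleophile, its electrons shared with the ring though enriched somewhat by the second amino group. The main penalty it saw was geometric: closing a five-membered ring in endo fashion forced the nitrogen onto a nearly linear alkyne at a tight angle, and the nitrogen had to pyramidalise, which pointed to a moderate barrier. For the end, it weighed the new carbon-nitrogen and gold-carbon sigma bonds and a ring it mistakenly took to be aromatic-like (the ammonium N5 has no lone pair to share with the new ring) against charge localised on nitrogen in the gas phase, and it settled on moderate exothermicity. At the saddle it pictured a fairly early to central structure, with gold already slipped strongly toward C3 and Au4-C1 stretched.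

OrbMol v2 approximates ωB97M-V/def2-TZVPD, and a small network trained at this level on similar steps corrected the electronic energies. Zero-point energy is left out of the electronic energies. The measure is gas-phase electronic energy, from the starting minimum, unless noted. The step needs a 19.5 kcal/mol barrier in electronic energy. The path was traced from one initial conformer. The second minimum sits 4.6 kcal/mol below the first in electronic energy. The thermal terms were taken from the uncorrected potential. On that footing the step carries a barrier of 18.9 kcal/mol in free energy (298 K, one atmosphere, low modes treated after Grimme), and in free energy at 298 K the end lies at -1.5 kcal/mol against the start.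

The end of the step has gold on C3, the methyl group on C1 and an ammonium nitrogen N5 in the new ring. C1-N5 is 2.33 Å in the transition state and 1.51 Å in the second minimum. Au4-C1 measures 2.71 Å at the saddle point, against 2.28 Å in the first minimum and 3.06 Å in the second minimum. Au4-C3 runs from 2.34 Å through 2.11 Å in the transition state to 2.07 Å, and C3-C1 is 1.23 Å in the first minimum, 1.26 Å at the saddle point and 1.34 Å in the second minimum. The angle Au4-C3-C1 is 72° in the first minimum, 104° in the transition state and 127° in the second minimum, and the angle P2-Au4-C3 passes from 176° at the transition state to 179° in the second minimum. In the first minimum Au4-P2 is 2.31 Å, at the transition state 2.31 Å, in the second minimum 2.32 Å.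

The guess of 14.0 kcal/mol for the barrier in electronic energy turned out 5.5 kcal/mol too low. For the end minus the start in electronic energy the forecast stood at -9.0 kcal/mol, 4.4 kcal/mol too low. The guess for C1-N5 at the saddle, 2.02 Å, proved 0.31 Å too short, and for Au4-C1 at the saddle point the guess came to 2.75 Å, 0.04 Å too long.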